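Student: How high is the barrier when dihydrogen adds to `[H]/[N:9]=[C:8](\N)[C:2]1(N)[CH2:7]O1` and opens its three-membered ring, and what does the saddle point look like?

Tutor: Let me begin with a forecaster who saw only the structures. The forecaster thought at once of a cyclic shift over six atoms with dihydrogen as one member, and it reasoned that a small unpolarised molecule should enter such a shift only reluctantly. The barrier was therefore expected to be large. The forecaster argued that opening the small ring should give something back, and it reasoned that the two ends of the partner molecule should polarise dihydrogen in one sense. It thought that nothing would weaken dihydrogen beforehand, so the softening was expected to stay limited. The forecaster pictured ring opening and hydrogen transfer as coupled. The Ha-Hb distance should then be stretched beyond its rest length, and the forecaster pictured C7-C2 as partly broken. With heavy atoms and hydrogens both partly advanced, the forecaster concluded that the transition state would be central.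

Now the structures themselves. The whole step is `[H]/[N:9]=[C:8](\N)[C:2]1(N)O[CH2:7]1.[H][H]>>N[C:8]([NH2:9])=[C:2](N)O[CH3:7]`. The reactants are `[H]/[N:9]=[C:8](\N)[C:2]1(N)O[CH2:7]1` and `[H][H]`, and the single product is `N[C:8]([NH2:9])=[C:2](N)O[CH3:7]`. Between reactant and product, C7-Hb forms and N9-Ha forms, while Ha-Hb breaks and C7-C2 breaks. In the drawn structures C8-N9 drops to a single bond and C2-C8 rises to a double bond. The reacting atoms Hb, Ha, N9, C8, C2 and C7 make up a ring of six atoms at the saddle point.

For the geometry of that ring the calculation gives lengths of 1.74 Å for C7-Hb and 1.56 Å for N9-Ha and 0.87 Å for Ha-Hb and 2.01 Å for C7-C2 at the transition state. A word on definitions: bond orders are Wiberg bond orders in the IAO basis and charges are IAO charges, at B3LYP-D3(BJ)/def2-SVP on the data set's geometries. The calculation gives an Ha-Hb bond order of 0.62 at the transition state and a C7-C2 bond order of 0.37. On the two new bonds to hydrogen: the bond order of C7-Hb at the transition state, 0.27, and that of N9-Ha, 0.27, are about the same. The backbone between N9 and C2 shows a C8-N9 bond order of 1.49 at the transition state and a C2-C8 bond order of 1.25. On how far the breaking bonds have come: C7-C2 has made 62% of its change in bond order, and Ha-Hb has made 38% of its change in bond order. On the forming bonds: C7-Hb has made 28% of its change in bond order, and N9-Ha has made 30% of its change in bond order. Over all four: on average the four forming and breaking bonds stand at 39% of their change in bond order. The two hydrogens carry a charge of -0.05 e on Hb and a charge of 0.05 e on Ha.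

Now your question about the height. As convention, what follows is electronic energy at B3LYP-D3/TZVP in the gas phase wherever nothing else is named, with each barrier counted from the separate reactants, each as the data set optimised it on its own. The energies are the RGD1 data set's own, at B3LYP-D3/TZVP; the set assigned the saddle point to this reaction with a trained classifier and reports no path followed from it at a DFT level; bond orders and charges are ours, at B3LYP-D3(BJ)/def2-SVP on the data set's geometries. For the forward direction the calculation gives a 64.6 kcal/mol barrier in electronic energy at B3LYP-D3/TZVP in the gas phase (above the separate reactants, each as the data set optimised it on its own). Between the two sides it gives a -26.5 kcal/mol reaction energy in electronic energy at B3LYP-D3/TZVP in the gas phase (between the molecules of the two sides, each as the data set optimised it on its own). For the way back it gives a 91.1 kcal/mol reverse barrier in electronic energy at B3LYP-D3/TZVP in the gas phase (above the product as the data set optimised it on its own).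

That leaves the verdicts, item by item. On the barrier: the blind forecast of 62.0 kcal/mol for the barrier in electronic energy at B3LYP-D3/TZVP in the gas phase (above the separate reactants, each as the data set optimised it on its own) came out 2.6 kcal/mol too low. On the dihydrogen distance: the blind forecast of 1.05 Å for Ha-Hb at the transition state came out 0.18 Å too long. On the ring bond: the forecast of 2.10 Å for C7-C2 came out 0.09 Å too long, which counts as a hit. On the character of the saddle point: the blind forecast that the transition state would be central does not hold: the saddle point is early. A second calculation, at the more reliable ωB97M-V/def2-TZVP//B3LYP-D3(BJ)/def2-SVP and with each molecule at its lowest located minimum, gives this step a forward barrier of 71.9 kcal/mol.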